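Look at the two molecules on the board: the hydroxy member, `C=[CH:2][CH:6](O)[CH2:3][OH:1]`, and the amino member, `C=[CH:2][CH:6](N)[CH2:3][OH:1]`. What sits where? C6 carries the varied group and is bonded to the vinyl carbon C2 and to C3, while C3 carries the hydroxyl oxygen O1.

Now you draw the step, here for the hydroxy member: `C=[CH:2][CH:6](O)[CH2:3][OH:1]>>O[CH:6]=[CH2:3].C=[CH:2][OH:1]`. Which bonds change? C2-O1 forms, C6-C2 breaks, C3-O1 breaks and C6-C3 rises to a double bond. The same bonds change in the amino member, and in both the reacting atoms form a ring of four atoms. Where does the varied group sit relative to all this? Directly on C6, a reacting atom that gives up its bond to C2.

What might you expect from the structures alone? The forecaster reasoned that the migrating oxygen would pull electron density toward C2 and leave C3 electron-poor. It expected the group on C6 to feed electron density into the new pi bond to C3. The forecaster reasoned that an amino group would be a stronger pi donor than a hydroxy group. It argued that the amino member would gain relief at C3 through C6 and that the hydroxy member would gain less. The forecaster expected a lower barrier for the amino member and named a size for the gap.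

What follows is electronic energy at ωB97M-V/def2-TZVP on geometries from B3LYP-D3(BJ)/def2-SVP in the gas phase wherever nothing else is named, with each barrier counted from the minimum at the reactant end of the path. As for the barriers, the blind forecast that the amino member would have the lower barrier does not hold: the barrier in electronic energy above the minimum at the reactant end of the path at ωB97M-V/def2-TZVP//B3LYP-D3(BJ)/def2-SVP in the gas phase for the hydroxy member, 84.8 kcal/mol, is lower than that for the amino member, 89.8 kcal/mol. The blind forecast of 4.0 kcal/mol for the gap by which the amino member would lie below the other, both barriers taken in electronic energy above the minimum at the reactant end of the path at ωB97M-V/def2-TZVP//B3LYP-D3(BJ)/def2-SVP in the gas phase, came out 9.0 kcal/mol too large. Side by side, the barrier in electronic energy above the minimum at the reactant end of the path at ωB97M-V/def2-TZVP//B3LYP-D3(BJ)/def2-SVP in the gas phase of the hydroxy member lies 5.0 kcal/mol below that of the amino member.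

What can you see at the two transition states? The charges are IAO charges and the bond orders are of Wiberg's kind, in the IAO basis, at B3LYP-D3(BJ)/def2-SVP. Start at C6, where the group sits: the charge on C6 at the transition state of the amino member, -0.03 e, is more negative than that at the transition state of the hydroxy member, 0.05 e. Next comes the bond that leaves C6, along with the charges on the other ring atoms: the two members are about the same in the C6-C2 distance, the charge on C2, the charge on C3 and the charge on O1, all at the transition state. Then turn to O1. At its forming end, C2-O1 at the transition state of the amino member, 1.58 Å, is longer than that bond at the transition state of the hydroxy member, 1.53 Å. At its breaking end, C3-O1 at the transition state of the hydroxy member, 1.93 Å, is longer than that bond at the transition state of the amino member, 1.88 Å.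

How evenly do the bonds change within each member? Take the amino member: at the transition state of the amino member, C2-O1 is further along than C6-C2, and at the transition state of the amino member, C6-C2 is less advanced than C3-O1. Now the hydroxy member: at the transition state of the hydroxy member, C6-C2 is less advanced than C2-O1, and at the transition state of the hydroxy member, C6-C2 is less advanced than C3-O1. And where along the path do the saddle points stand? The transition state is central in both members.

Where does the step end? The reaction energy in electronic energy between the minima at the two ends of the path at ωB97M-V/def2-TZVP//B3LYP-D3(BJ)/def2-SVP in the gas phase for the amino member, 11.6 kcal/mol, is lower than that for the hydroxy member, 12.8 kcal/mol.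

One more look, now with the method that supplied the geometries. It comes to a 79.5 kcal/mol barrier in electronic energy above the minimum at the reactant end of the path at B3LYP-D3(BJ)/def2-SVP in the gas phase for the hydroxy member. Beside that stands an 84.4 kcal/mol barrier in electronic energy above the minimum at the reactant end of the path at B3LYP-D3(BJ)/def2-SVP in the gas phase for the amino member.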